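On seeing `C1CC([C:9]([C:2]2=[C:4]([CH3:6])CCC2)=[O:7])C1>>C1CC(/[C:9](=[C:2]2\CCC[C:4]2=[CH2:6])[OH:7])C1`, the forecaster thought that the carbon-hydrogen bond at the methyl carbon C6 would be strong.

As drawn, from left to right, this step is a [1,5] sigmatropic shift of hydrogen from a methyl group, cis to the carbonyl group, to the oxygen of an enone or enal, giving a dienol.

Reading the drawing for my own notes: C2 and C4 are the two alkene carbons of a five-membered ring. C4 carries the methyl group, with C6 as its carbon and H6 as one of its hydrogens. C2 carries the carbonyl carbon C9, which also bears a cyclobutyl group and the oxygen O7. As drawn, H6-C6 breaks and H6-O7 forms. C6-C4 rises to a double bond, C2-C9 rises to a double bond, C4-C2 drops to a single bond and C9-O7 drops to a single bond.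

The forecaster judged O7 a good acceptor that would have to give up its carbon-oxygen double bond. The forecaster reasoned that the product would have lost both the carbonyl bond and the conjugation of the enone. It concluded that the step should be clearly uphill. The forecaster reasoned that such a step should push the transition state toward the product side. The forecaster pictured a late transition state, with the hydrogen substantially gone from C6 and the bond to O7 nearly formed. The carbon-hydrogen distance would be stretched well beyond a normal bond, and the oxygen-hydrogen distance would be the shorter of the two. The forecaster thought that these costs should all show up in the barrier.

Time for the energies. The level is ωB97M-V/def2-TZVP//B3LYP-D3(BJ)/def2-SVP in the gas phase, the energies are given in free energy (low modes after Grimme, 1 atm) and a barrier is counted from the reactant at its lowest located minimum, unless something else is named.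

Comparing the two ends of the step, the calculation gives a reaction energy that comes to 14.5 kcal/mol between the reactant and the product, each at its lowest located minimum, in free energy (low modes after Grimme, 1 atm) at ωB97M-V/def2-TZVP//B3LYP-D3(BJ)/def2-SVP in the gas phase. Now the top of the climb. The saddle point carries a single imaginary frequency of 1752i cm-1, and the path runs in one stage. Reaching it costs a barrier that comes to 30.3 kcal/mol above the reactant at its lowest located minimum, in free energy (low modes after Grimme, 1 atm) at ωB97M-V/def2-TZVP//B3LYP-D3(BJ)/def2-SVP in the gas phase. The blind forecast of 41.0 kcal/mol for the barrier in free energy (low modes after Grimme, 1 atm) above the reactant at its lowest located minimum at ωB97M-V/def2-TZVP//B3LYP-D3(BJ)/def2-SVP in the gas phase turned out 10.7 kcal/mol too high.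

Next, the geometry around the moving hydrogen, carbon side to start with. The methyl group begins with an H6-C6 distance of 1.09 Å at the reactant end of the path, and the optimised saddle point has an H6-C6 distance of 1.41 Å at the transition state. The forecast of 1.38 Å for H6-C6 turned out 0.03 Å too short, which counts as a hit.

Now the oxygen side. The path ends with an H6-O7 distance of 0.97 Å at the product end of the path, and the saddle point has an H6-O7 distance of 1.23 Å at the transition state. The forecast of 1.24 Å for H6-O7 turned out 0.01 Å too long, which counts as a hit.

By bond order is meant the Wiberg bond order in the IAO basis, by charge the IAO charge, at B3LYP-D3(BJ)/def2-SVP.

Charges on the three atoms in the transfer, each at both points. H6 starts with a charge of 0.17 e on H6 at the reactant end of the path and then carries a charge of 0.27 e on H6 at the transition state. The methyl carbon starts with a charge of -0.40 e on C6 at the reactant end of the path and then carries a charge of -0.47 e on C6 at the transition state. The carbonyl oxygen starts with a charge of -0.43 e on O7 at the reactant end of the path and then carries a charge of -0.44 e on O7 at the transition state.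

Last question: what does the saddle point look like in terms of bonding? The two bonds to the moving hydrogen appear as H6-C6 with a bond order of 0.42 and H6-O7 with a bond order of 0.43. Across the ring end of the chain the calculation has C6-C4 with a bond order of 1.37 and C4-C2 with a bond order of 1.36. On the carbonyl end stand C2-C9 with a bond order of 1.35 and C9-O7 with a bond order of 1.38.

As for progress, H6-C6 stands at 56% of its change in bond order, and H6-O7 stands at 52% of its change in bond order. The two forming and breaking bonds have made 54% of their change in bond order on average. The blind forecast that the transition state would be late does not hold: the transition state is central.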